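Trust nothing yet, and begin at the reactant end of the path, where each molecule has exactly the bonds of its drawing. The reaction as drawn is `Fc1ccc([N:2]=[C:1]=[N:6]c2ccc(F)cc2)cc1.[O:7]=[CH:4][OH:10]>>Fc1ccc([NH:2]/[C:1](=[N:6]/c2ccc(F)cc2)[O:7][CH:4]=[O:10])cc1`. As drawn, from left to right, this step is an addition of a carboxylic acid to a carbodiimide over a ring of six, giving the O-acylisourea.

Read the left side atom by atom. C1 is the central carbon of the carbodiimide, double-bonded to N2 and to N6, and each of these two nitrogens carries a fluorinated benzene ring. In the acid, C4 bears one hydrogen, a double bond to O7 and a single bond to O10, and O10 holds H10. Now read the right side. The former H10 is bonded to N2, O7 is joined to C1, and C4 still bears both oxygens. Two bonds form, N2-H10 and C1-O7, and one breaks, O10-H10. Beside these, N2-C1 drops to a single bond, O7-C4 drops to a single bond, and C4-O10 rises to a double bond. The two oxygens on C4 trade roles from left to right. N6 gains no new bond in the drawing. Walk the atoms that take part: C1 to O7, O7 to C4, C4 to O10, O10 to H10, H10 to N2, N2 back to C1. That closed chain is the ring the class names.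

A drawing lists the bonds that differ between the two sides; the height of the way and the sequence of the changes have to come from a calculation. Unless something else is named, an energy here is an electronic energy at B3LYP-D3(BJ)/def2-SVP in the gas phase and a barrier is counted from the complex of the two partners. Bond orders are Wiberg bond orders in the IAO basis.

Take H10, and take O7 and C1: where do these atoms stand near the start of the stretch? At 3% of the stretch of the path in which the bonds change, the electronic energy at B3LYP-D3(BJ)/def2-SVP in the gas phase is 5.1 kcal/mol above the complex of the two partners, with N2-H10 at 1.65 Å (bond order 0.17), C1-O7 at 2.54 Å (0.03), O10-H10 at 1.01 Å (0.68).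

Where does the transition state lie? The transition state lies at 47% of the stretch of the path in which the bonds change. How high is that point? The climb comes out as a barrier of 15.6 kcal/mol in electronic energy above the complex of the two partners at B3LYP-D3(BJ)/def2-SVP in the gas phase. Beside it stands a barrier of 17.8 kcal/mol in electronic energy above the complex of the two partners at ωB97M-V/def2-TZVP//B3LYP-D3(BJ)/def2-SVP in the gas phase. How far have the bond changes come there? Judged by how far the bond changes have come at the transition state, 47% on average (under 40% early, over 60% late), the transition state is central; the per cent of the stretch says where it lies on the way, which is another measure.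

Do N2-H10, O10-H10 and C1-O7 change together or one after the other? Along the path O10-H10 and N2-H10 change together, and along the path C1-O7 lags behind N2-H10. Where does each of them pass the middle of its change? N2-H10 reaches half of its change at 45% of the stretch of the path in which the bonds change, O10-H10 reaches half of its change at 45% of that stretch, and C1-O7 reaches half of its change at 65% of that stretch. And at the transition state itself? At the transition state, O10-H10 and N2-H10 are about equally far along, and N2-H10 is further along than C1-O7 at the transition state. The path has a single stage.

Look at C1-O7 and O10-H10 once more: where do they stand at the following point? At 76% of the stretch of the path in which the bonds change, the electronic energy at B3LYP-D3(BJ)/def2-SVP in the gas phase is 8.8 kcal/mol above the complex of the two partners, with N2-H10 at 1.04 Å (bond order 0.74), C1-O7 at 1.74 Å (0.59), O10-H10 at 1.61 Å (0.13).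

At 76% of that stretch the path is not yet at its end: the energy there lies 13.0 kcal/mol above the minimum at the product end of the path. In the calculation the step has a reaction energy of -4.2 kcal/mol in electronic energy between the minima at the two ends of the path at B3LYP-D3(BJ)/def2-SVP in the gas phase.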